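Student: What actually happens at the saddle point of this ring closure, and what does the closure cost?

Tutor: How much of the new ring exists at the saddle point? Let us start from the drawing and work towards that: `c1csc([C:1]#[N+:9][O-:6])c1.COC(=O)[C:7](F)=[CH2:5]>>COC(=O)[C@@:7]1(F)[O:6][N:9]=[C:1](c2cccs2)[CH2:5]1`

As drawn, from left to right, this step is a 1,3-dipolar cycloaddition of a nitrile oxide to an alkene.

Partner A is `[O-:6][N+:9]#[C:1]c1cccs1`, which bears C1, O6 and N9, and partner B is `[CH2:5]=[C:7](F)C(=O)OC`, which bears C5 and C7.

Read the structures atom by atom. C1 carries the sulfur-containing ring and is triply bonded to N9, and N9 bears O6. On the other side, C5 is a methylene end, doubly bonded to C7, and C7 carries the fluorine and the ester group. Two bonds form: C1-C5 and O6-C7. The chain C1, N9, O6 is joined at both ends to the pair C5, C7, so a five-membered ring closes. In the drawing, the triple bond C1-N9 drops to a double bond and C5-C7 drops to a single bond. This leaves several questions open. How long are the new bonds at the saddle point? How far has each come? Which partner gives electrons?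

Take the geometry to begin with. The optimised structure has C1-C5 at 2.16 Å and O6-C7 at 2.42 Å at the transition state. The finished ring has C1-C5 at 1.51 Å at the product end of the path and O6-C7 at 1.41 Å.

For the electronic picture, bond orders are Wiberg bond orders in the IAO basis and charges are IAO charges, at B3LYP-D3(BJ)/def2-SVP. The new bonds stand at the saddle point as C1-C5 with a bond order of 0.32 at the transition state and O6-C7 with a bond order of 0.16. In the old framework the calculation has C1-N9 with a bond order of 2.03, C5-C7 with a bond order of 1.56 and O6-N9 with a bond order of 1.42. The two forming bonds have made 24% of their change in bond order on average. Along the path O6-C7 lags behind C1-C5.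

Where does this point lie between reactants and product? The saddle point is early, and the path has a single stage.

Now the question of electrons. The calculation places a net charge of 0.00 e on partner A at the transition state and a net charge of 0.00 e on partner B at the transition state. For the frontier orbitals, the gap from the HOMO of partner B to the LUMO of partner A at B3LYP-D3(BJ)/def2-SVP, 5.9 eV, is larger than the gap from the HOMO of partner A to the LUMO of partner B at B3LYP-D3(BJ)/def2-SVP, 4.8 eV.

Next come the energies, and here the level is ωB97M-V/def2-TZVP//B3LYP-D3(BJ)/def2-SVP in the gas phase, energies are told in enthalpy and a barrier is measured from the separated molecules, save where something else is named. What does it cost to bend each partner into shape? The electronic distortion energy of partner B at B3LYP-D3(BJ)/def2-SVP in the gas phase, 3.9 kcal/mol, is smaller than that of partner A, 17.2 kcal/mol. The bent pair then has an electronic interaction energy of -14.3 kcal/mol between the two distorted partners at the transition state at B3LYP-D3(BJ)/def2-SVP in the gas phase.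

How high is the climb? The calculation gives a barrier of 11.9 kcal/mol above the separated molecules, in enthalpy at ωB97M-V/def2-TZVP//B3LYP-D3(BJ)/def2-SVP in the gas phase.

Where does the step end? The computed step ends with a reaction energy that comes to -53.7 kcal/mol between the separate, relaxed molecules of the two sides, in enthalpy at ωB97M-V/def2-TZVP//B3LYP-D3(BJ)/def2-SVP in the gas phase.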